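I start with what the forecaster could see: the two drawn structures, the bonds that change, and the question. It saw no number of the calculation. So do I, for the moment.

The reactant is `[H]/N=[C:3](\N)[N:8](N)N[C:7](C)=[CH2:5]`. I walk along the chain. C3 carries an imine nitrogen and an amino group, and it is bonded to N8. N8 carries its own amino group and a further nitrogen. That nitrogen is bonded to C7. C7 bears a methyl group and a double bond to the methylene end C5.

The product is `[H]/N=[C:3](\N)[CH2:5][C:7]1(C)N[N:8]1N`. I compare atom by atom. C3-C5 forms. N8-C7 forms. N8-C3 breaks. C7-C5 drops to a single bond. In the drawn product C7, N8 and the nitrogen between them make a ring of three atoms. The reacting atoms C3, N8, C7 and C5 form a ring of four atoms at the saddle point.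

Now the forecast. The forecaster reasoned that C5 would attack C3, pushed by the nitrogen next to C7. It thought that N8 could turn toward C7 once its bond to C3 had weakened. The forecaster judged that the small ring with two nitrogens would be costly, so the product should lie above the reactant. From this it inferred that bond making would be advanced at the saddle point, and that the transition state should be late. The forecaster argued that breaking one bond and making two in an awkward arrangement should cost more than a simple pericyclic shift would. For the lengths it expected N8-C3 to be stretched a long way beyond a normal bond, and it expected N8-C7 to be close to complete.

I turn to the calculation, geometry before energy. I take the ring closure as my starting question. The optimised saddle point has an N8-C7 distance of 1.59 Å at the transition state. On this closing contact, the forecast of 1.90 Å for N8-C7 came out 0.31 Å too long.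

Next, the bond that has to go. At the start the path has an N8-C3 distance of 1.41 Å at the reactant end of the path, and the saddle point shows an N8-C3 distance of 1.59 Å at the transition state. The forecast of 2.20 Å for N8-C3 came out 0.61 Å too long.

The remaining contact is the carbon-carbon one. The computed structure has a C3-C5 distance of 2.03 Å.

How far has each bond come? I need a convention here: bond orders are Wiberg bond orders in the IAO basis and charges are IAO charges, at B3LYP-D3(BJ)/def2-SVP. In the calculation, C3-C5 stands at 48% of its change in bond order at the transition state. Likewise N8-C7 stands at 70% of its change in bond order, and N8-C3 stands at 30% of its change in bond order. I also note that on average the three forming and breaking bonds stand at 49% of their change in bond order. As for where the saddle point lies on the way, the blind forecast that the transition state would be late does not hold: the transition state is central.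

I check the motion across the top. There is a single imaginary frequency of 420i cm-1. Within that mode, of the stretching of the three forming and breaking bonds in the imaginary mode, C3-C5 makes up 74%. And the path runs in one stage.

Now the energies. I fix the convention once: barriers are counted from the minimum at the reactant end of the path; unless something else is named they are given in electronic energy, in the gas phase, at ωB97M-V/def2-TZVP//B3LYP-D3(BJ)/def2-SVP. The two ends are separated by a reaction energy of 6.8 kcal/mol in electronic energy between the minima at the two ends of the path at ωB97M-V/def2-TZVP//B3LYP-D3(BJ)/def2-SVP in the gas phase. The climb comes out as a barrier in electronic energy above the minimum at the reactant end of the path at ωB97M-V/def2-TZVP//B3LYP-D3(BJ)/def2-SVP in the gas phase that comes to 79.1 kcal/mol. Set against that height, the blind forecast of 45.0 kcal/mol for the barrier in electronic energy above the minimum at the reactant end of the path at ωB97M-V/def2-TZVP//B3LYP-D3(BJ)/def2-SVP in the gas phase came out 34.1 kcal/mol too low.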